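I start where the forecaster started. The forecaster pictured one tight exchange around a ring of four atoms. I write the step down so that I can follow it: `[H]/N=[CH:8]\[O:7]N.N[CH:1]=O>>N=[CH2:8].N[O:7][C:1](N)=O`.

I read the drawing myself. H1 sits on C1, the carbonyl carbon, which also carries an amino group. O7 sits on C8, the imine carbon, and O7 carries an amino group of its own. C1-H1 breaks. C8-O7 breaks. C8-H1 forms. O7-C1 forms. Two bonds break and two bonds form. I need names for the two molecules: partner A is `N[CH:1]=O`, which bears H1 and C1, and partner B is `[H]/N=[CH:8]\[O:7]N`, which bears O7 and C8.

Now the forecaster's argument for the barrier. The forecaster reasoned that a ring this tight would align the reacting atoms poorly. It reasoned that H1 would have to travel like a hydride toward C8. The forecaster judged C8 to be a reluctant acceptor for it. The forecaster thought that O7 would have to attack a carbonyl carbon deactivated by its amino group. It reasoned that nothing in the substituents could offer a wider relay or an easier route. The climb was expected to be typical of such tight group exchanges.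

Next, the look of the saddle point. The forecaster expected the two sides to lie close in energy. It reasoned that the transition state should therefore be central, with all four ring bonds expected to be partial. The forecaster thought that H1 should sit about midway between its two carbons. The forecaster pictured O7-C1 as the heavier and more reluctant of the new bonds, and it expected that bond to be stretched beyond a normal single bond.

That is the forecast. I commit to it and move to the calculation, geometry before anything else.

I take the hydrogen. It starts with C1-H1 measuring 1.11 Å at the reactant end of the path. At the saddle point I find C1-H1 measuring 1.34 Å at the transition state and C8-H1 measuring 1.37 Å. On this length, the forecast of 1.40 Å for C8-H1 came out 0.03 Å too long, which counts as a hit.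

Then the oxygen. The optimised structure has O7-C1 measuring 1.76 Å. The forecast of 1.90 Å for O7-C1 came out 0.14 Å too long, which counts as a hit. For scale, the same contact ends as O7-C1 measuring 1.36 Å at the product end of the path. The bond that O7 gives up begins as C8-O7 measuring 1.35 Å at the reactant end of the path and stands as C8-O7 measuring 1.96 Å at the transition state.

Lengths of unlike bonds are awkward to set side by side. I switch to bond orders, and I fix the meaning of the words: by bond order is meant the Wiberg bond order in the IAO basis, by charge the IAO charge, at B3LYP-D3(BJ)/def2-SVP.

How far has each bond come? I go round the ring. For the hydrogen, C1-H1 stands at 48% of its change in bond order at the transition state, and C8-H1 stands at 44% of its change in bond order. For the oxygen, O7-C1 stands at 46% of its change in bond order, and C8-O7 stands at 68% of its change in bond order. One summary measure is a synchronicity of 0.89 at the transition state. I also want the ring as a whole: on average the four forming and breaking bonds stand at 52% of their change in bond order at the transition state. Where the saddle point lies on the path is now the question, and the blind forecast that the transition state would be central holds: the transition state is central.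

Does charge move between the molecules? I check the fragments: partner A has given up 0.08 e of charge at the transition state.

Only the energy is left. I set the convention down once: unless something else is named, an energy here is an electronic energy at ωB97M-V/def2-TZVP on geometries from B3LYP-D3(BJ)/def2-SVP in the gas phase, and a barrier is counted from the separated molecules. I look at the two ends, where the computed balance is a reaction energy in electronic energy between the separate, relaxed molecules of the two sides at ωB97M-V/def2-TZVP//B3LYP-D3(BJ)/def2-SVP in the gas phase that comes to -2.6 kcal/mol.

Now the climb. I check how it depends on the method. The geometry method itself yields a barrier in electronic energy above the separated molecules at B3LYP-D3(BJ)/def2-SVP in the gas phase that comes to 69.7 kcal/mol. A second functional on the same structures yields a barrier in electronic energy above the separated molecules at M06-2X/def2-TZVP//B3LYP-D3(BJ)/def2-SVP in the gas phase that comes to 81.1 kcal/mol. The value I keep is a barrier in electronic energy above the separated molecules at ωB97M-V/def2-TZVP//B3LYP-D3(BJ)/def2-SVP in the gas phase that comes to 79.4 kcal/mol. As for the height, the blind forecast of 48.0 kcal/mol for the barrier in electronic energy above the separated molecules at ωB97M-V/def2-TZVP//B3LYP-D3(BJ)/def2-SVP in the gas phase came out 31.4 kcal/mol too low.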